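At one end of the reactant, `CS[C:6](=O)[O:8]/[CH:3]=[CH:4]\[CH:9]=[N:1]\C`, O8 is bonded to C6, a carbonyl carbon that also bears a methylthio group. At the other end stands N1, which carries a methyl group. The product is `CS[C:6](=O)[N:1](C)/[CH:9]=[CH:4]\[CH:3]=[O:8]`.

As drawn, from left to right, this step is a 1,5-shift of an acyl group from oxygen to nitrogen.

What links the two ends of the reactant? A chain of three carbons, C3, C4 and C9, each bearing one hydrogen. O8 sits on C3 and N1 sits on C9. With O8 and N1 counted, the chain holds five atoms, and C6 hangs from its oxygen end.

Which bonds are new on the product side, and which are gone? N1-C6 forms and O8-C6 breaks. In the product, N1 is bonded to C6, to its methyl group and to C9. O8 is bonded to C3 alone, and C3 is the carbon of an aldehyde end.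

What happens to the double bonds of the chain? C9-C4 rises to a double bond and C3-O8 rises to a double bond, while N1-C9 drops to a single bond and C4-C3 drops to a single bond.

One set of geometries, optimised at B3LYP-D3(BJ)/def2-SVP, serves both levels; the comparison is of electronic energies in the gas phase; reaction energies are differences between the reactant and the product, each at its lowest located minimum.

For this step the calculation gives a reaction energy of -12.3 kcal/mol at B3LYP-D3(BJ)/def2-SVP and of -10.7 kcal/mol at B3LYP-D3(BJ)/def2-TZVP: a shift of +1.6 kcal/mol.

For this class (156 counted steps), shifts run from +0.6 kcal/mol to +2.4 kcal/mol in eight cases of ten, with a median of +1.5 kcal/mol; among those counted, this step lies inside that span.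

For a further step in this class, add 1.5 kcal/mol to the value at B3LYP-D3(BJ)/def2-SVP, and the result estimates its reaction energy at B3LYP-D3(BJ)/def2-TZVP, allowing 0.9 kcal/mol (how far the span above reaches from its median); such a margin covers the move from one level to the other and says nothing of the error left at the second.

This step by the rule: -12.3 kcal/mol plus 1.5 kcal/mol comes to -10.8 kcal/mol; the value computed at B3LYP-D3(BJ)/def2-TZVP is -10.7 kcal/mol; 0.1 kcal/mol apart, inside the margin.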